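`CC(=O)OC[C:2]1=[C:1](C(F)(F)F)[N:6](C)[C:5](=[O:9])[C:7]1=O`

The bonds to make and break sit at N6, C5 and C7 in `CC(=O)OC[C:2]1=[C:1](C(F)(F)F)[N:6](C)[C:5](=[O:9])[C:7]1=O>>CC(=O)OC[C:2](/[C:1](C(F)(F)F)=[N:6]/C)=[C:7]=O.[C-:5]#[O+:9]`. As drawn, from left to right, this step is a loss of carbon monoxide from a pyrrole-2,3-dione to an imidoylketene.

N6-C5 breaks and C5-C7 breaks, and these are the two bonds that go. No pair of atoms that stands unbonded on the reactant side is joined by a new bond on the product side. The reactant is a single molecule built on a five-membered ring of one nitrogen and four carbons. C5 is a ring carbonyl carbon, double-bonded to O9 and held in the ring by exactly the two bonds that break. Cutting them frees C5 and O9 as carbon monoxide, the small product. C5-O9 is drawn double in the ring and triple in carbon monoxide, which carries a formal negative charge on C5 and a formal positive charge on O9.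

The other product is an open chain with no ring left in it. N6-C1 rises to a double bond, and this is the imine unit, with a methyl group on N6 and a trifluoromethyl group on C1. C2-C1 drops to a single bond. C7-C2 rises to a double bond, and C7, a ring carbonyl carbon on the reactant side, becomes the middle carbon of the ketene unit. C2 bears an acetoxymethyl group, a methylene joined through oxygen to an acetyl group.

A single level serves throughout, B3LYP-D3(BJ)/def2-SVP in the gas phase, for geometries and harmonic frequencies too; each reaction energy is the difference between the separate, relaxed molecules of the two sides: what the product side has, less what the reactant side has; in this class one molecule becomes two; free energies are for ideal gases at 298.15 K, each species at 1 atm. The electronic reaction energy of this step, 37.8 kcal/mol, becomes 21.2 kcal/mol in free energy: the correction amounts to -16.6 kcal/mol. -13.5 kcal/mol is the entropy term by itself: splitting one molecule into two trades vibration for translation and rotation; beside the entropy term stands -3.1 kcal/mol of zero-point energy and thermal enthalpy. Over 8,144 computed steps of every class in which one molecule becomes two (up to 24 non-hydrogen atoms), the median of the corrections is -15.1 kcal/mol and four in five fall between -17.1 kcal/mol and -13.3 kcal/mol; for a step whose class is not counted, that gives: electronic reaction energy less 15.1 kcal/mol, margin 2.0 kcal/mol. The margin is too narrow for some kinds of splitting, though, which take off about 18 kcal/mol. Among 226 counted steps of this class the median correction is -16.5 kcal/mol; -17.0 kcal/mol to -15.8 kcal/mol holds four in five; the step told here stands inside that range. To estimate the reaction energy in free energy of a further step of this class, take 16.5 kcal/mol off its electronic reaction energy and allow 0.7 kcal/mol (how far that range reaches from its median); both margins are on the correction between the two kinds of energy, neither on the level's own error. The coarser rule, worked on this step, gives 22.7 kcal/mol where the calculation has 21.2 kcal/mol: 1.5 kcal/mol apart, inside the coarser rule's margin of 2.0 kcal/mol. The class's rule on this step: 37.8 kcal/mol less 16.5 kcal/mol gives 21.3 kcal/mol, 0.1 kcal/mol from the computed 21.2 kcal/mol, inside the class's margin of 0.7 kcal/mol; here the class's rule comes nearer. With the geometries unchanged, a better level, ωB97M-V/def2-TZVP, gives this step an electronic reaction energy of +27.6 kcal/mol.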